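`[CH2:6]=[S+:4][O-:8].C[C:3](C)=[CH:7]C(F)(F)F>>C[C:3]1(C)[O:8][S:4][CH2:6][C@@H:7]1C(F)(F)F`

`[CH2:6]=[S+:4][O-:8].C[C:3](C)=[CH:7]C=O>>C[C:3]1(C)[O:8][S:4][CH2:6][C@H:7]1C=O`

The pair shown is made of two reactions of a single class: from left to right as drawn, a 1,3-dipolar cycloaddition of a sulfine (a thiocarbonyl oxide) to an alkene each time.

Same in both members: the left-hand side is two separate molecules, the sulfine with its chain C6, S4, O8, and an alkene with a double bond between C7 and C3, two methyl groups on C3 and one hydrogen on C7. The right-hand side is one molecule, a five-membered ring running C3, O8, S4, C6, C7 and back to C3. Two bonds form, C6-C7 and O8-C3. C6-S4 drops to a single bond, and C7-C3 drops to a single bond as well. The formal positive charge on S4 and the formal negative charge on O8 are gone on the right-hand side. The one group changed from member to member stands on C7: a trifluoromethyl group in the trifluoromethyl member, a formyl group in the formyl member. On the left-hand side it sits directly on the alkene carbon C7, an atom whose bonds change. On the right-hand side it is on that same atom, now a ring carbon bonded to C6 and C3. The group's own carbon is next to C7, and the fluorines or the formyl oxygen are further off.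

Either member's reaction energy is a difference between the separate, relaxed molecules of the two sides: right-hand side less left-hand side; only the medium changes; the reaction energies stay electronic and at B3LYP-D3(BJ)/def2-SVP; lower means further towards the negative; at 1.0 kcal/mol or less apart, two reaction energies are too close to call; the four numbers rest on the structures optimised in the gas phase. The trifluoromethyl member's reaction energy in the gas phase amounts to -48.2 kcal/mol, the formyl member's to -42.2 kcal/mol; the difference comes to 6.0 kcal/mol, and the lower value belongs to the trifluoromethyl member. In a conductor-like polarizable continuum model of acetonitrile the reaction energy of the trifluoromethyl member is -44.7 kcal/mol and that of the formyl member -39.4 kcal/mol, so that the trifluoromethyl member lies 5.3 kcal/mol lower. The difference, the formyl member's reaction energy less the trifluoromethyl member's, is itself a reaction energy: that of a formal exchange, the formyl member's reaction run forwards and the trifluoromethyl member's run backwards. From the gas phase to the conductor-like model of acetonitrile, +3.5 kcal/mol is the shift of the trifluoromethyl member's reaction energy and +2.8 kcal/mol that of the formyl member's; the difference reads +6.0 kcal/mol in the gas phase and +5.3 kcal/mol in the conductor-like model of acetonitrile and so changes by 0.7 kcal/mol. From 376 reactions of this class 480 pairs were formed and counted: a pair's difference changes by a median of 0.6 kcal/mol, against 3.4 kcal/mol for a reaction energy alone, both as sizes; in eight pairs out of ten the change is 1.1 kcal/mol or less; a lower member is named in the gas phase in 374 pairs; in the conductor-like model of acetonitrile that member stays lower in 338, gives way in none, and the call is too close in 36; this pair was itself counted. If the pair is a new one of this class, no correction is applied: the difference in the gas phase is taken over in the conductor-like model of acetonitrile, and eight times out of ten that misses by 1.1 kcal/mol or less; in 338 of the 374 ranked pairs the lower member stays the same; one reaction energy alone shifts by 3.4 kcal/mol in the median, at least double the 0.6 kcal/mol of a difference; the accuracy of the continuum model is not what these counts test. The rule, applied to this pair, misses by 0.7 kcal/mol, within the 1.1 kcal/mol allowed; the trifluoromethyl member stays the lower member, in the gas phase and in the conductor-like model of acetonitrile.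

How often such an estimate holds was counted on some computed cases of the class; for further cases it may hold less often.

The def2-SVP basis is too small for the bonds of oxidised sulfur. With the geometries unchanged, a better level, ωB97M-V/def2-TZVP, gives gas-phase reaction energies of -38.6 kcal/mol for the trifluoromethyl member and -35.5 kcal/mol for the formyl member.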